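Question: for the fragmentation `C=[CH:6][CH2:5][CH:7]=[O:2]>>[O+:2]#[C-:7].C=[C:6]=[CH2:5].[H][H]`, how does the computed barrier differ among the levels applied to its saddle point?

Answer. The bonds come first. In `C=[CH:6][CH2:5][CH:7]=[O:2]` the aldehyde hydrogen H7 sits on C7, and H6 sits on the alkene carbon C6. C7-H7 breaks and C6-H6 breaks, and the two hydrogens join as H7-H6 forms, which gives `[H][H]`. The methylene carbon C5 links C6 to the carbonyl carbon C7, and C5-C7 breaks. With that, C7 keeps only O2 as a neighbour and leaves as `[C-]#[O+]`. The carbon chain that remains has C5-C6, which rises to a double bond, next to the alkene already present, so the third fragment is `C=C=C`. Three bonds break and one forms, and one molecule gives three.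

At the saddle point, five of the six named atoms form a ring. C7-O2 is a changing bond that lies outside this ring.

The saddle point and the minima on both sides were optimised at B3LYP-D3(BJ)/def2-SVP; the other levels are single points on those geometries. What is open is this. How high is the barrier for so many bond changes in one step? What does the dispersion term do to it? What does the step to another level with another basis set do to it?

The convention for the energies has to stand before any of them: the level is B3LYP-D3(BJ)/def2-SVP in the gas phase and the energies are given in electronic energy, unless something else is named; a barrier is counted from the minimum at the reactant end of the path.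

The shifts are taken ahead of the barriers, starting with the dispersion term. According to the calculation, at B3LYP-D3(BJ)/def2-SVP, in electronic energy, the D3(BJ) dispersion term lowers the barrier, counted from the minimum at the reactant end of the path, by 1.1 kcal/mol. Next comes the remaining level, where in electronic energy in the gas phase, the change from B3LYP-D3(BJ)/def2-SVP to M06-2X/def2-TZVP//B3LYP-D3(BJ)/def2-SVP raises the barrier, counted from the minimum at the reactant end of the path, by 2.5 kcal/mol.

Now the barriers themselves, in the same order of levels. For this fragmentation, the barrier in electronic energy above the minimum at the reactant end of the path in the gas phase, always with the saddle point and the minima on both sides as optimised at B3LYP-D3(BJ)/def2-SVP, comes to 83.8 kcal/mol at B3LYP-D3(BJ)/def2-SVP, 85.0 kcal/mol at B3LYP/def2-SVP and 86.4 kcal/mol at M06-2X/def2-TZVP.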